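How high is the barrier of this step, when one saddle point can be quoted as so many different numbers?

Start with what the drawing shows: `[CH:6]#[N+:7][CH2-:3].Fc1cc(F)cc(C[C:9]#[CH:2])c1>>Fc1cc(F)cc(C[C:9]2=[CH:2][CH2:3][N:7]=[CH:6]2)c1`. In `[CH:6]#[N+:7][CH2-:3]`, C6 bears one hydrogen and is joined to N7 by a triple bond, while C3 is a methylene end on the other side of N7. The formal charges are plus on N7 and minus on C3. In `[CH:2]#[C:9]Cc1cc(F)cc(F)c1`, C2 is the terminal alkyne carbon with its one hydrogen, and C9 carries a methylene group bonded to a difluorophenyl ring. Two bonds form, C6-C9 and C3-C2. The product, `Fc1cc(F)cc(CC2=CCN=C2)c1`, holds a five-membered ring.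

The step drawn here, read from left to right, is a 1,3-dipolar cycloaddition of a nitrile ylide to an alkyne.

The forecaster reasoned that a nitrile ylide was among the most reactive dipoles, with little to lose in distortion. The forecaster assumed that the alkyne brought no electronic activation. From this one would expect a low barrier above the separated molecules. The forecaster also expected a strongly downhill step because two pi bonds, one of them in a high-energy ylide, should give way to two new carbon-carbon sigma bonds.

For the numbers that come now, energies are given in electronic energy at ωB97M-V/def2-TZVP//B3LYP-D3(BJ)/def2-SVP in the gas phase and a barrier is counted from the separated molecules, unless something else is named. The calculation gives a 7.7 kcal/mol barrier at ωB97M-V/def2-TZVP//B3LYP-D3(BJ)/def2-SVP in the gas phase, in electronic energy, above the separated molecules. The blind forecast of 7.0 kcal/mol for the barrier in electronic energy above the separated molecules at ωB97M-V/def2-TZVP//B3LYP-D3(BJ)/def2-SVP in the gas phase lies 0.7 kcal/mol under the calculated value and counts as a hit.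

That is the bare electronic figure, so let us go through the other kinds of energy one at a time. Zero-point energy comes next, and the step then has an 8.8 kcal/mol barrier at ωB97M-V/def2-TZVP//B3LYP-D3(BJ)/def2-SVP in the gas phase, in electronic energy with zero-point energy, above the separated molecules. The barrier, counted from the separated molecules, rises by 1.1 kcal/mol when electronic energy with zero-point energy takes the place of electronic energy at B3LYP-D3(BJ)/def2-SVP in the gas phase. Enthalpy gives an 8.3 kcal/mol barrier at ωB97M-V/def2-TZVP//B3LYP-D3(BJ)/def2-SVP in the gas phase, in enthalpy, above the separated molecules. The barrier, counted from the separated molecules, moves by 0.6 kcal/mol when enthalpy takes the place of electronic energy at B3LYP-D3(BJ)/def2-SVP in the gas phase: the two values count as about the same. Free energy follows, where the step has a 20.5 kcal/mol barrier at ωB97M-V/def2-TZVP//B3LYP-D3(BJ)/def2-SVP in the gas phase, in free energy (harmonic, 1 atm), above the separated molecules. The barrier, counted from the separated molecules, rises by 12.8 kcal/mol when free energy (harmonic, 1 atm) takes the place of electronic energy at B3LYP-D3(BJ)/def2-SVP in the gas phase. The treatment of the low modes gives a 21.2 kcal/mol barrier at ωB97M-V/def2-TZVP//B3LYP-D3(BJ)/def2-SVP in the gas phase, in free energy (low modes after Grimme, 1 atm), above the separated molecules.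

The standard state of a free energy for dissolved molecules is the reference concentration at which each species is counted, here a molar one in place of a gas pressure. On the molar footing the step has an 18.6 kcal/mol barrier at ωB97M-V/def2-TZVP//B3LYP-D3(BJ)/def2-SVP in the gas phase, in free energy (harmonic, 1 M), above the separated molecules. The low-mode treatment on that same footing gives a 19.3 kcal/mol barrier at ωB97M-V/def2-TZVP//B3LYP-D3(BJ)/def2-SVP in the gas phase, in free energy (low modes after Grimme, 1 M), above the separated molecules.

Turning to the method, keeping the structures of the saddle point and of the minima on both sides as B3LYP-D3(BJ)/def2-SVP gave them, the barrier in electronic energy above the separated molecules in the gas phase is 5.5 kcal/mol at B3LYP-D3(BJ)/def2-SVP, 3.9 kcal/mol at B3LYP-D3(BJ)/6-31G(d), 7.0 kcal/mol at B3LYP-D3(BJ)/def2-TZVP, 4.3 kcal/mol at PBE0-D3(BJ)/def2-SVP and 7.7 kcal/mol at ωB97M-V/def2-TZVP. On the basis sets, going from B3LYP-D3(BJ)/def2-SVP to B3LYP-D3(BJ)/6-31G(d)//B3LYP-D3(BJ)/def2-SVP, in electronic energy in the gas phase, lowers the barrier, counted from the separated molecules, by 1.6 kcal/mol, while going from B3LYP-D3(BJ)/def2-SVP to B3LYP-D3(BJ)/def2-TZVP//B3LYP-D3(BJ)/def2-SVP, in electronic energy in the gas phase, raises the barrier, counted from the separated molecules, by 1.5 kcal/mol. On the functional, going from B3LYP-D3(BJ)/def2-SVP to PBE0-D3(BJ)/def2-SVP//B3LYP-D3(BJ)/def2-SVP, in electronic energy in the gas phase, lowers the barrier, counted from the separated molecules, by 1.2 kcal/mol.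

Now to where the step leads. The path ends with a -90.5 kcal/mol reaction energy at ωB97M-V/def2-TZVP//B3LYP-D3(BJ)/def2-SVP in the gas phase, in electronic energy, between the minima at the two ends of the path. The same path has a -86.6 kcal/mol reaction energy at B3LYP-D3(BJ)/def2-SVP in the gas phase, in electronic energy, between the minima at the two ends of the path. The calculation also has a -95.4 kcal/mol reaction energy at ωB97M-V/def2-TZVP//B3LYP-D3(BJ)/def2-SVP in the gas phase, in electronic energy, between the separate, relaxed molecules of the two sides. The blind forecast of -66.0 kcal/mol for the reaction energy in electronic energy between the separate, relaxed molecules of the two sides at ωB97M-V/def2-TZVP//B3LYP-D3(BJ)/def2-SVP in the gas phase lies 29.4 kcal/mol over the calculated value.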